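What do people mean by "the barrier" of this step, when one saddle point seems to carry several numbers?

Start with the molecules themselves. `F[C:1]([CH:7]=[CH2:2])=[CH2:9].c1coc([CH:4]=[S:8])n1>>F[C:1]1=[CH:7][CH2:2][S:8][C@H:4](c2ncco2)[CH2:9]1` The fluorine sits on C1, an inner carbon of the chain C9, C1, C7, C2. C9 is the end next to the fluorine-bearing carbon, and C2 is the other end, a methylene end joined to C7. In the second partner, C4 carries a five-membered ring with oxygen and nitrogen in it, and C4 is double-bonded to the sulfur S8. Two bonds form, C9-C4 and C2-S8, and the ring that closes has six members. C1-C7 rises to a double bond, and C1-C9, C2-C7 and C4-S8 drop to single bonds. As drawn, from left to right, this step is a hetero-Diels-Alder reaction of a diene with a thiocarbonyl compound. The transition state is endo, and its reacting atoms form a ring of six atoms.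

Two questions are open now. From where is the climb counted, and how far does its height depend on the method applied to the same geometries?

We need a convention before any energy can be quoted. Unless something else is named, an energy here is an electronic energy at ωB97M-V/def2-TZVP on geometries from B3LYP-D3(BJ)/def2-SVP in the gas phase and a barrier is counted from the separated molecules. On that convention the step carries a barrier of 8.0 kcal/mol in electronic energy above the separated molecules at ωB97M-V/def2-TZVP//B3LYP-D3(BJ)/def2-SVP in the gas phase.

The two partners also form a complex, and that minimum is a starting point of its own. With that zero, the calculation has a barrier of 10.1 kcal/mol in electronic energy above the complex of the two partners at ωB97M-V/def2-TZVP//B3LYP-D3(BJ)/def2-SVP in the gas phase. For the method behind the geometries, counted from the complex of the two partners the barrier in electronic energy at B3LYP-D3(BJ)/def2-SVP in the gas phase is 4.4 kcal/mol higher than counted from the separated molecules. The depth of the complex is no sharp number here: in a double-zeta basis close partners borrow each other's basis functions, and that lowers both the complex and the transition state by a few kcal/mol against the separated molecules.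

Now hold the structures fixed and change the method alone. What does each one give? With the saddle point and the minima on both sides kept as optimised at B3LYP-D3(BJ)/def2-SVP, the barrier in electronic energy above the separated molecules in the gas phase comes to 2.8 kcal/mol at B3LYP-D3(BJ)/def2-SVP, 6.0 kcal/mol at B3LYP-D3(BJ)/def2-TZVP, 5.2 kcal/mol at M06-2X/6-31G(d), 9.8 kcal/mol at ωB97X-D/def2-TZVP and 8.0 kcal/mol at ωB97M-V/def2-TZVP.

Each alternative also has a shift of its own against the method of the geometries. With B3LYP-D3(BJ)/def2-SVP as the reference, B3LYP-D3(BJ)/def2-TZVP//B3LYP-D3(BJ)/def2-SVP gives a barrier, counted from the separated molecules, that is 3.2 kcal/mol higher, in electronic energy in the gas phase. In the same way, with B3LYP-D3(BJ)/def2-SVP as the reference, M06-2X/6-31G(d)//B3LYP-D3(BJ)/def2-SVP gives a barrier, counted from the separated molecules, that is 2.4 kcal/mol higher, in electronic energy in the gas phase. The last of the three runs alike: with B3LYP-D3(BJ)/def2-SVP as the reference, ωB97X-D/def2-TZVP//B3LYP-D3(BJ)/def2-SVP gives a barrier, counted from the separated molecules, that is 7.0 kcal/mol higher, in electronic energy in the gas phase.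

Where does the step lead? The calculation finds a reaction energy of -30.1 kcal/mol in electronic energy between the minima at the two ends of the path at B3LYP-D3(BJ)/def2-SVP in the gas phase. The step shows a reaction energy of -36.5 kcal/mol in electronic energy between the minima at the two ends of the path at ωB97M-V/def2-TZVP//B3LYP-D3(BJ)/def2-SVP in the gas phase.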